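The bonds to account for in `CCOC(=O)[C:5]1=[CH:1][C@H:6](C)[N:3]=[N:9][CH2:2]1>>CCOC(=O)[C:5](/[CH:1]=[CH:6]/C)=[CH2:2].[N:3]#[N:9]` are C6-N3 and C2-N9, which both break, and no bond forms between atoms that start unbonded. The step drawn here, read from left to right, is a retro-Diels-Alder loss of dinitrogen from a 3,6-dihydropyridazine to a diene.

The reactant `CCOC(=O)[C:5]1=[CH:1][C@H:6](C)[N:3]=[N:9][CH2:2]1` is a six-membered ring with two adjacent nitrogens. A double bond joins N3 to N9, with N3 bonded to C6 and N9 bonded to C2. C6 carries a methyl group and one hydrogen, and it is the one stereocentre as drawn. C2 is a methylene carbon. A double bond joins C5 to C1; C5 carries the ethyl ester group and C1 carries one hydrogen.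

The product side has two molecules. One is dinitrogen, `[N:3]#[N:9]`, in which N9-N3 rises to a triple bond. The other is the open-chain diene `[CH2:2]=[C:5](/[CH:1]=[CH:6]/C)C(=O)OCC`. In it, C5-C2 rises to a double bond, C6-C1 rises to a double bond, and C1-C5 drops to a single bond. C2 is now the methylene end of the diene and C6 is the end bearing the methyl group. C5 is the branch point, bonded to C1, C2 and the carbonyl carbon of the ester. The double bond C6-C1 is drawn trans, and C6 is a stereocentre no longer.

Both levels are run on one set of geometries, from B3LYP-D3(BJ)/def2-SVP; the energies are electronic, in the gas phase; each reaction energy is taken between the separate, relaxed molecules of the two sides. At B3LYP/def2-SVP this step's reaction energy is -33.2 kcal/mol; at B3LYP-D3(BJ)/def2-SVP it is -28.9 kcal/mol: a shift of +4.3 kcal/mol. Over 345 counted steps of this class, the same change of level shifts the reaction energy by +3.9 kcal/mol in the median, by +3.3 kcal/mol to +5.6 kcal/mol in eight of ten; among those counted, this step lies inside that span. On a further step of the class, the estimate of the reaction energy at B3LYP-D3(BJ)/def2-SVP is the value at B3LYP/def2-SVP plus 3.9 kcal/mol, allowing 1.7 kcal/mol, that span's farthest reach from its median; the margin is on the shift between the two levels alone, not on how accurate either level is. Applied to this step, the rule turns -33.2 kcal/mol into -29.3 kcal/mol (plus 3.9 kcal/mol), against -28.9 kcal/mol at B3LYP-D3(BJ)/def2-SVP, 0.4 kcal/mol away, inside the margin.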